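In `C[C:4](C)=[N+:5]=[N-:6].Clc1ccc(C[C:8]#[CH:1])cc1>>C[C:4]1(C)[N:5]=[N:6][C:8](Cc2ccc(Cl)cc2)=[CH:1]1`, two methyl groups sit on C4, the carbon end of the diazo unit, and N6 is its bare terminal nitrogen. On the other molecule C1 carries one hydrogen, while C8 carries a methylene group joined to a chlorophenyl ring. Partner A is `C[C:4](C)=[N+:5]=[N-:6]`, which bears C4, N5 and N6, and partner B is `[CH:1]#[C:8]Cc1ccc(Cl)cc1`, which bears C1 and C8. As drawn, from left to right, this step is a 1,3-dipolar cycloaddition of a diazo compound to an alkyne.

Which bonds have to change? Two bonds have to form: C4-C1 and N6-C8. C4-N5 drops to a single bond and C1-C8 drops to a double bond. The product, `CC1(C)C=C(Cc2ccc(Cl)cc2)N=N1`, carries a ring of five atoms.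

What would one expect from these structures? The forecaster reasoned that C4 was the nucleophilic end of the dipole and that C1 was the more accessible end of the alkyne. It concluded that C4-C1 should be the shorter forming bond and the further advanced one. The forecaster judged N6 less nucleophilic and C8 more substituted, so N6-C8 should lag. The forecaster reasoned that the alkyne was not electron poor and that the methyl groups should raise the energy of the dipole. Both points were expected to make the step moderately demanding.

What does the saddle point look like? There the reacting atoms form a ring of five atoms. The optimised structure has C4-C1 at 2.24 Å and N6-C8 at 2.39 Å at the transition state. The forecast of 2.25 Å for C4-C1 was 0.01 Å too long, which counts as a hit. On the second distance, the forecast of 2.45 Å for N6-C8 was 0.06 Å too long, which counts as a hit. The same two bonds end with C4-C1 measuring 1.50 Å at the product end of the path and N6-C8 measuring 1.44 Å.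

The next question needs a convention: bond orders are Wiberg bond orders in the IAO basis and charges are IAO charges, at B3LYP-D3(BJ)/def2-SVP. How far has each forming bond come? C4-C1 stands at 28% of its change in bond order at the transition state, and N6-C8 stands at 21% of its change in bond order. The blind forecast that C4-C1 would be further along than N6-C8 at the transition state has the numbers leaning in its favour: they put C4-C1 ahead, though not by enough on every measure for a firm call. Within the two molecules the saddle point shows C4-N5 with a bond order of 1.29 at the transition state, C1-C8 with a bond order of 2.59 and N5-N6 with a bond order of 2.27. On average the two forming bonds stand at 24% of their change in bond order. The transition state is early, and the path runs in one stage.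

Which partner gives up charge at this point? Partner A has given up 0.11 e of charge at the transition state, and partner B has taken up 0.11 e of charge at the transition state.

How high is the barrier? Unless the sentence names something else, read every energy as electronic energy at ωB97M-V/def2-TZVP on geometries from B3LYP-D3(BJ)/def2-SVP in the gas phase and every barrier as measured from the separated molecules. The calculation gives a 12.0 kcal/mol barrier above the separated molecules, in electronic energy at ωB97M-V/def2-TZVP//B3LYP-D3(BJ)/def2-SVP in the gas phase. The blind forecast of 13.0 kcal/mol for the barrier in electronic energy above the separated molecules at ωB97M-V/def2-TZVP//B3LYP-D3(BJ)/def2-SVP in the gas phase was 1.0 kcal/mol too high, which counts as a hit.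

What does it cost to bend each partner into shape? The electronic distortion energy of partner A at B3LYP-D3(BJ)/def2-SVP in the gas phase, 14.9 kcal/mol, is larger than that of partner B, 8.9 kcal/mol. The 14.9 kcal/mol of electronic energy to distort partner A, the 8.9 kcal/mol of electronic energy to distort partner B and the electronic interaction energy of -14.8 kcal/mol between them add up to the barrier of 9.0 kcal/mol in electronic energy above the separated molecules at B3LYP-D3(BJ)/def2-SVP in the gas phase.

Where does the step end? The two sides differ by a reaction energy of -60.9 kcal/mol between the separate, relaxed molecules of the two sides, in electronic energy at ωB97M-V/def2-TZVP//B3LYP-D3(BJ)/def2-SVP in the gas phase.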